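Which bonds change when a thiophene aldehyde meets an iridium hydride complex? Read them off the step: `Clc1ccccc1-c1ccsc1[CH:2]=[O:7].[IrH+:4]<-1<-2<-3<-45(<-[cH]6[cH]1[cH]4[cH-]3[cH]62)<-[NH2:5]CC[N:6]5S(C)(=O)=O>>Clc1ccccc1-c1ccsc1[CH2:2][OH:7].[Ir+:4]<-1<-2<-3<-45(<-[cH]6[cH]4[cH]3[cH-]2[cH]61)[NH:5]CC[N:6]5S(C)(=O)=O`. In the drawing C2-H4 and O7-H5 form while Ir4-H4 and N5-H5 break. What happens here is the reduction of a carbonyl group by an iridium hydride and the amine bound beside it. What sits on the metal? At the start Ir4 carries cyclopentadienyl and a mesylated ethylenediamine. Ir4 also carries H4, N5 carries H5, and the aldehyde carbon C2 sits on the thiophene ring, whose neighbouring ring carbon bears a chlorophenyl group. The source of the energies and structures is the neural network potential OrbMol v2. The whole is neutral, as the charges drawn on the metal and on its ring cancel. The two drawn molecules lie together as one complex at the start and at the end.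

The forecaster had the drawing, the kind of step, the method and a note on the starting form, but no number. The forecaster pictured H4 passing from Ir4 to C2 while H5 passed from N5 to O7, in a concerted, asynchronous outer-sphere step with the hydride leading and the proton trailing. It judged the iridium only moderately hydridic, as the bare cyclopentadienyl ring donated less than a permethylated ring would and the sulfonyl group on N6 withdrew electron density, leaving a strong bond to H4. That same sulfonyl group, it reasoned, made the proton on N5 more acidic, giving a good hydrogen bond to O7 that organised the start and helped at the transition state. The aldehyde looked more electrophilic than a ketone, though the thiophene tempered this a little, and the forecaster took the hydrogen-bonded start to keep part of its attraction at the saddle point, which pointed to a modest barrier. For the energy change, it set the new bonds C2-H4 and O7-H5 roughly against the broken iridium hydride and amine bonds. It judged that donation from nitrogen to metal in the amido product and help from the sulfonamide were offset by lost conjugation and lost hydrogen bonding, leaving the step almost thermoneutral and slightly uphill. At the transition state it pictured the iridium hydride bond only moderately stretched and the bond from C2 to H4 still long.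

What do you find at the top of the path? The hydride still bridges metal and carbon at the saddle point, nearer to carbon, while the proton is on the move. The angle Ir4-H4-C2 is 153° in the transition state, and the angle N5-H5-O7 measures 165° in the transition structure. How far has the metal let go of its hydride? Before the step Ir4-H4 is 1.59 Å, at the transition state 1.84 Å. The guess for Ir4-H4 in the transition state, 1.72 Å, ended up 0.12 Å too short. And the new bond to carbon? C2-H4 moves from 1.24 Å at the transition state to 1.10 Å after the step. On C2-H4 at the saddle the forecaster offered 1.55 Å, which is 0.31 Å too long. What of the proton? Before the step N5-H5 is 1.02 Å, at the transition state 1.21 Å, and O7-H5 is 0.97 Å after the step. The saddle-point length of O7-H5 is left out, as the method fixes it less well. What of the carbonyl group? O7-C2 moves from 1.22 Å before the step to 1.32 Å in the transition structure and to 1.42 Å after the step. And the nitrogens on the metal? Ir4-N5 is 2.14 Å before the step, 2.08 Å at the transition state and 1.95 Å after the step, and Ir4-N6 passes from 2.11 Å before the step to 2.05 Å in the transition structure and to 2.00 Å after the step.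

OrbMol v2 approximates ωB97M-V/def2-TZVPD, and a small network trained at that level on like steps corrected its electronic energies. Electronic energies include no zero-point energy, while a hydrogen moves in this step. The measure is gas-phase electronic energy, from the starting minimum. The path passes over a saddle point 25.7 kcal/mol above the start. The start is one located arrangement of the partners, in one conformer, which need not be the lowest. The guess of 10.0 kcal/mol for the barrier proved 15.7 kcal/mol too low. The second minimum sits 4.7 kcal/mol above the first, and you read off a return barrier of 21.0 kcal/mol. The guess of 1.5 kcal/mol for the end minus the start ended up 3.2 kcal/mol too low.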